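`FC(F)[N+:5]([CH-:4][CH:3]=[CH2:1])=[CH2:2]`

Student: What can I read off this step, atom by atom?

Tutor: A difluoromethyl group sits on N5, the nitrogen next to the reacting carbon C2 in the drawing `FC(F)[N+:5]([CH-:4][CH:3]=[CH2:1])=[CH2:2]>>FC(F)[N:5]1[CH:4]=[CH:3][CH2:1][CH2:2]1`. The step drawn here, read from left to right, is a 1,5-electrocyclisation of a C-vinyl azomethine ylide. C1 is the open end of the vinyl group on C4, and C2 is the methylene end on N5; each of these two carbons carries hydrogens alone. The left side is one open-chain molecule with a formal positive charge on N5 and a formal negative charge on C4. The right side is one neutral molecule, a five-membered ring holding one nitrogen. The new bond on the product side is C2-C1, and it closes that ring. No bond between two heavy atoms breaks as drawn. N5-C2 drops to a single bond, and C3-C1 drops to a single bond. C4-C3 rises to a double bond. Both formal charges are gone on the product side.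

Throughout this class one molecule becomes another; each reaction energy is the difference between the reactant and the product, each at its lowest located minimum: what the product side has, less what the reactant side has; the geometries, the harmonic frequencies and the energies all come from one level, B3LYP-D3(BJ)/def2-SVP in the gas phase. This step has an electronic reaction energy of -45.6 kcal/mol; with zero-point energy it stands at -43.4 kcal/mol: a correction of +2.2 kcal/mol. The correction is a change in zero-point energy, the energy that every vibration keeps even at absolute zero: as many molecules leave as entered, and what changes is how stiff the vibrations are. Class aside, over 14,077 computed steps in which one molecule becomes another, none larger than 26 non-hydrogen atoms, the correction has a median of 0.0 kcal/mol, and four in five lie between -0.9 kcal/mol and +1.8 kcal/mol; for a step whose class is not counted, that gives: the electronic reaction energy as it stands, margin 1.8 kcal/mol. Set apart as this class, 124 counted steps show a median correction of +2.1 kcal/mol, with +1.8 kcal/mol to +2.5 kcal/mol for four in five; this step lies inside that range. With the class known, add 2.1 kcal/mol to a further step's electronic reaction energy to get the one with zero-point energy, with a margin of 0.4 kcal/mol, that range's farthest reach from its median; the two margins come from how far the corrections scatter; the error of the level itself is in neither. Worked on this step, the rule by the count of molecules keeps -45.6 kcal/mol; computed: -43.4 kcal/mol; 2.2 kcal/mol apart, outside the count's margin of 1.8 kcal/mol. With the class's median instead, -45.6 kcal/mol plus 2.1 kcal/mol makes -43.5 kcal/mol, 0.1 kcal/mol away from the computed -43.4 kcal/mol, inside the class's margin of 0.4 kcal/mol; on this step the class's rule is the closer of the two.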